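`CC(C)(C)[C:11](=[CH:10]/[CH:5]=[CH2:7])/[CH:1]=[CH:3]\[CH3:4]`

Look at the bonds: H4-C7 forms and H4-C4 breaks in the reaction as drawn, `CC(C)(C)[C:11](=[CH:10]/[CH:5]=[CH2:7])/[CH:1]=[CH:3]\[CH3:4]>>CC(C)(C)[C:11](/[CH:10]=[CH:5]\[CH3:7])=[CH:1]/[CH:3]=[CH2:4]`. The hydrogen H4 travels from the methyl carbon C4 to the methylene end C7. Along the chain between them, C4-C3, C1-C11 and C10-C5 each rises to a double bond, while C3-C1, C11-C10 and C5-C7 each drops to a single bond. The tert-butyl group stays on C11. Strip off the labels and both sides read `C=C/C=C(\C=C/C)C(C)(C)C`.

As drawn, from left to right, this step is a [1,7]-sigmatropic hydrogen shift.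

That leaves plain questions for anyone planning around this shift. How high is the climb for H4? Which kind of energy is being quoted when someone says "the barrier"? How far does the number move with the method, and how far with a solvent?

To fix the terms, barriers are counted from the reactant at its lowest located minimum; unless something else is named they are given in electronic energy, in the gas phase, at ωB97M-V/def2-TZVP//B3LYP-D3(BJ)/def2-SVP. The calculation puts the climb of H4 at a barrier in electronic energy above the reactant at its lowest located minimum at ωB97M-V/def2-TZVP//B3LYP-D3(BJ)/def2-SVP in the gas phase that comes to 31.1 kcal/mol. Next in line is a barrier in electronic energy with zero-point energy above the reactant at its lowest located minimum at ωB97M-V/def2-TZVP//B3LYP-D3(BJ)/def2-SVP in the gas phase that comes to 28.9 kcal/mol. Then comes a barrier in enthalpy above the reactant at its lowest located minimum at ωB97M-V/def2-TZVP//B3LYP-D3(BJ)/def2-SVP in the gas phase that comes to 27.9 kcal/mol.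

Next stands the quantity a chemist puts into a rate: the reversible work of carrying molecules to the top of the pass at fixed temperature and pressure. For that quantity the calculation arrives at a barrier in free energy (harmonic, 1 atm) above the reactant at its lowest located minimum at ωB97M-V/def2-TZVP//B3LYP-D3(BJ)/def2-SVP in the gas phase that comes to 30.6 kcal/mol. With the low modes treated after Grimme, the step shows a barrier in free energy (low modes after Grimme, 1 atm) above the reactant at its lowest located minimum at ωB97M-V/def2-TZVP//B3LYP-D3(BJ)/def2-SVP in the gas phase that comes to 30.2 kcal/mol. A switch of standard state gives a barrier in free energy (harmonic, 1 M) above the reactant at its lowest located minimum at ωB97M-V/def2-TZVP//B3LYP-D3(BJ)/def2-SVP in the gas phase that comes to 30.6 kcal/mol, and alongside it a barrier in free energy (low modes after Grimme, 1 M) above the reactant at its lowest located minimum at ωB97M-V/def2-TZVP//B3LYP-D3(BJ)/def2-SVP in the gas phase that comes to 30.2 kcal/mol.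

Now keep the geometries and change the method. On the geometries optimised at B3LYP-D3(BJ)/def2-SVP, the saddle point's and those of the minima on both sides, the barrier in electronic energy above the reactant at its lowest located minimum in the gas phase comes to 23.4 kcal/mol at B3LYP-D3(BJ)/def2-SVP, 24.8 kcal/mol at B3LYP-D3(BJ)/6-31G(d), 21.8 kcal/mol at PBE0-D3(BJ)/def2-SVP, 28.7 kcal/mol at ωB97X-D/6-311+G(d,p) and 31.1 kcal/mol at ωB97M-V/def2-TZVP. Taken against the method that made the geometries, going from B3LYP-D3(BJ)/def2-SVP to B3LYP-D3(BJ)/6-31G(d)//B3LYP-D3(BJ)/def2-SVP, in electronic energy in the gas phase, raises the barrier, counted from the reactant at its lowest located minimum, by 1.4 kcal/mol. In the same comparison, going from B3LYP-D3(BJ)/def2-SVP to PBE0-D3(BJ)/def2-SVP//B3LYP-D3(BJ)/def2-SVP, in electronic energy in the gas phase, lowers the barrier, counted from the reactant at its lowest located minimum, by 1.6 kcal/mol. Likewise, going from B3LYP-D3(BJ)/def2-SVP to ωB97X-D/6-311+G(d,p)//B3LYP-D3(BJ)/def2-SVP, in electronic energy in the gas phase, raises the barrier, counted from the reactant at its lowest located minimum, by 5.3 kcal/mol.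

Last, put a solvent around the molecule. Going from the gas phase to a conductor-like polarizable continuum model of acetonitrile at B3LYP-D3(BJ)/def2-SVP, in electronic energy, moves the barrier, counted from the reactant at its lowest located minimum, by 0.1 kcal/mol, which counts as about the same, and going from the gas phase to the SMD (solvation model based on density) continuum model of acetonitrile at B3LYP-D3(BJ)/def2-SVP, in electronic energy, moves the barrier, counted from the reactant at its lowest located minimum, by 0.2 kcal/mol, which counts as about the same. Going from the gas phase to a conductor-like polarizable continuum model of toluene at B3LYP-D3(BJ)/def2-SVP, in electronic energy, moves the barrier, counted from the reactant at its lowest located minimum, by 0.1 kcal/mol, which counts as about the same, and going from the gas phase to the SMD (solvation model based on density) continuum model of toluene at B3LYP-D3(BJ)/def2-SVP, in electronic energy, moves the barrier, counted from the reactant at its lowest located minimum, by 0.2 kcal/mol, which counts as about the same.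

Where does the shift leave the molecule once the former H4 sits on C7? The step shows a reaction energy in electronic energy between the minima at the two ends of the path at B3LYP-D3(BJ)/def2-SVP in the gas phase that comes to 0.0 kcal/mol. It ends with a reaction energy in electronic energy between the minima at the two ends of the path at ωB97M-V/def2-TZVP//B3LYP-D3(BJ)/def2-SVP in the gas phase that comes to 0.1 kcal/mol.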